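The reaction `CC1(C)[C@@H](C=O)[C@H:8]2[N:1]=[N:2][C@@H:5]1[CH:3]=[N:6]2>>CC1(C)[C@@H](C=O)[CH:8]=[N:6][CH:3]=[CH:5]1.[N:2]#[N:1]` starts from a bicycle whose bridgeheads are C5 and C8, each carrying one hydrogen. Three bridges of two atoms each join them. One is the doubly bonded nitrogen pair N1 and N2, one is the doubly bonded pair C3 and N6, and the third is a pair of saturated carbons that holds the substituents. C5 is bonded to the ring carbon with the two methyl groups, and C8 is bonded to the ring carbon with the formyl group. The step drawn here, read from left to right, is a retro-Diels-Alder loss of dinitrogen from the bicyclic adduct of an azine and an alkene. C5-N2 and N1-C8 break, and N2-N1 rises to a triple bond. In the six-membered ring of the product, C5-C3 and C8-N6 rise to double bonds, and N6-C3 drops to a single bond.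

The saddle point and the minima on both sides were optimised at B3LYP-D3(BJ)/def2-SVP, and every other level is a single point on those structures. How high is the barrier on these structures? What does each other level give for this one saddle point, and how far does each number lie from the first? What follows is electronic energy at B3LYP-D3(BJ)/def2-SVP in the gas phase wherever nothing else is named, with each barrier counted from the reactant at its lowest located minimum. The step has a barrier in electronic energy above the reactant at its lowest located minimum at B3LYP-D3(BJ)/def2-SVP in the gas phase that comes to 9.0 kcal/mol. The first single point brings a barrier in electronic energy above the reactant at its lowest located minimum at B3LYP/6-31G(d)//B3LYP-D3(BJ)/def2-SVP in the gas phase that comes to 8.5 kcal/mol. The second brings a barrier in electronic energy above the reactant at its lowest located minimum at B3LYP-D3(BJ)/6-31G(d)//B3LYP-D3(BJ)/def2-SVP in the gas phase that comes to 8.8 kcal/mol. The third returns a barrier in electronic energy above the reactant at its lowest located minimum at M06-2X/6-311+G(d,p)//B3LYP-D3(BJ)/def2-SVP in the gas phase that comes to 11.2 kcal/mol. The fourth returns a barrier in electronic energy above the reactant at its lowest located minimum at ωB97X-D/def2-TZVP//B3LYP-D3(BJ)/def2-SVP in the gas phase that comes to 12.8 kcal/mol.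

Now the other end of the step, the ring `CC1(C)C=CN=C[C@@H]1C=O` and dinitrogen `N#N`. Here the calculation assigns a reaction energy of -31.1 kcal/mol in electronic energy between the separate, relaxed molecules of the two sides at B3LYP-D3(BJ)/def2-SVP in the gas phase. The first two single points bring a reaction energy of -34.8 kcal/mol in electronic energy between the separate, relaxed molecules of the two sides at B3LYP/6-31G(d)//B3LYP-D3(BJ)/def2-SVP in the gas phase and a reaction energy of -29.4 kcal/mol in electronic energy between the separate, relaxed molecules of the two sides at B3LYP-D3(BJ)/6-31G(d)//B3LYP-D3(BJ)/def2-SVP in the gas phase. The remaining two bring a reaction energy of -35.0 kcal/mol in electronic energy between the separate, relaxed molecules of the two sides at M06-2X/6-311+G(d,p)//B3LYP-D3(BJ)/def2-SVP in the gas phase and a reaction energy of -35.0 kcal/mol in electronic energy between the separate, relaxed molecules of the two sides at ωB97X-D/def2-TZVP//B3LYP-D3(BJ)/def2-SVP in the gas phase.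

What separates each single-point barrier from the barrier at the level of the geometry? Taking the levels in the same order, in electronic energy in the gas phase, the change from B3LYP-D3(BJ)/def2-SVP to B3LYP/6-31G(d)//B3LYP-D3(BJ)/def2-SVP moves the barrier, counted from the reactant at its lowest located minimum, by 0.5 kcal/mol, which counts as about the same. Next, in electronic energy in the gas phase, the change from B3LYP-D3(BJ)/def2-SVP to B3LYP-D3(BJ)/6-31G(d)//B3LYP-D3(BJ)/def2-SVP moves the barrier, counted from the reactant at its lowest located minimum, by 0.2 kcal/mol, which counts as about the same. For the third single point, in electronic energy in the gas phase, the change from B3LYP-D3(BJ)/def2-SVP to M06-2X/6-311+G(d,p)//B3LYP-D3(BJ)/def2-SVP raises the barrier, counted from the reactant at its lowest located minimum, by 2.2 kcal/mol. For the fourth, in electronic energy in the gas phase, the change from B3LYP-D3(BJ)/def2-SVP to ωB97X-D/def2-TZVP//B3LYP-D3(BJ)/def2-SVP raises the barrier, counted from the reactant at its lowest located minimum, by 3.9 kcal/mol.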